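Look first at the two molecules as drawn, `O=c1[cH:7][cH:4][cH:2][cH:5]o1` and `C/[CH:6]=[CH:8]/C(=O)OCC`. In the six-membered ring, C7 sits next to the ring carbonyl carbon and C5 sits on the ring oxygen, with C2 and C4 between them. In the open-chain partner, C8 carries the ethyl ester group and C6 carries a methyl group. Here is the whole step: `O=c1o[cH:5][cH:2][cH:4][cH:7]1.CCOC(=O)/[CH:8]=[CH:6]/C>>CCOC(=O)[C@@H:8]1[C@H:7]2C(=O)O[C@H:5]([CH:2]=[CH:4]2)[C@H:6]1C`. The step drawn here, read from left to right, is a Diels-Alder reaction of a 2-pyrone with an alkene.

Which bonds change? C7-C8 and C5-C6 form, C8-C6, C2-C5 and C4-C7 drop to single bonds, and C2-C4 rises to a double bond.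

What would you expect from these structures alone? The forecaster reasoned that the ring would be a poor diene, since its delocalized pi system would give up stabilization on the way to the transition state. It expected the ester group on C8 to help and the methyl group on C6 to partly cancel that help. The forecaster concluded that the barrier would sit above that of a simple open-chain diene.

For the overall energy, the forecaster reasoned that two pi bonds turning into two sigma bonds should release energy. It expected the lost delocalization, the bridged bicyclic framework and the eclipsed ester and methyl groups to take back a portion of that gain, though it was mistaken about those groups, which are trans and do not eclipse each other. The forecaster concluded that the step would end downhill, by less than for a simple diene.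

Now you need a convention. Unless something else is named, an energy here is an electronic energy at ωB97M-V/def2-TZVP on geometries from B3LYP-D3(BJ)/def2-SVP in the gas phase, and a barrier is counted from the separated molecules.

So how high is the barrier? The calculation finds a barrier of 18.3 kcal/mol in electronic energy above the separated molecules at ωB97M-V/def2-TZVP//B3LYP-D3(BJ)/def2-SVP in the gas phase. The blind forecast of 29.0 kcal/mol for the barrier in electronic energy above the separated molecules at ωB97M-V/def2-TZVP//B3LYP-D3(BJ)/def2-SVP in the gas phase lies 10.7 kcal/mol over the calculated value.

But that is only the bottom rung of a ladder, so let us go up it. The next rung is a barrier of 19.9 kcal/mol in electronic energy with zero-point energy above the separated molecules at ωB97M-V/def2-TZVP//B3LYP-D3(BJ)/def2-SVP in the gas phase.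

What is the enthalpy of activation? The enthalpy of activation is the heat taken up at constant pressure in going from the separated molecules to the saddle point. For this step you get a barrier of 19.2 kcal/mol in enthalpy above the separated molecules at ωB97M-V/def2-TZVP//B3LYP-D3(BJ)/def2-SVP in the gas phase.

Free energy comes next, and here you meet a barrier of 33.7 kcal/mol in free energy (harmonic, 1 atm) above the separated molecules at ωB97M-V/def2-TZVP//B3LYP-D3(BJ)/def2-SVP in the gas phase. Treat the low modes differently and you arrive at a barrier of 34.3 kcal/mol in free energy (low modes after Grimme, 1 atm) above the separated molecules at ωB97M-V/def2-TZVP//B3LYP-D3(BJ)/def2-SVP in the gas phase. The standard state is the last thing to change, and the harmonic treatment then gives a barrier of 31.8 kcal/mol in free energy (harmonic, 1 M) above the separated molecules at ωB97M-V/def2-TZVP//B3LYP-D3(BJ)/def2-SVP in the gas phase. The same change on the low-mode treatment gives a barrier of 32.4 kcal/mol in free energy (low modes after Grimme, 1 M) above the separated molecules at ωB97M-V/def2-TZVP//B3LYP-D3(BJ)/def2-SVP in the gas phase.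

Where does the step lead? The path shows a -21.7 kcal/mol reaction energy in electronic energy between the minima at the two ends of the path at ωB97M-V/def2-TZVP//B3LYP-D3(BJ)/def2-SVP in the gas phase. The geometry method gives a -14.4 kcal/mol reaction energy in electronic energy between the minima at the two ends of the path at B3LYP-D3(BJ)/def2-SVP in the gas phase. The step also has a -28.6 kcal/mol reaction energy in electronic energy between the separate, relaxed molecules of the two sides at ωB97M-V/def2-TZVP//B3LYP-D3(BJ)/def2-SVP in the gas phase. The blind forecast of -17.0 kcal/mol for the reaction energy in electronic energy between the separate, relaxed molecules of the two sides at ωB97M-V/def2-TZVP//B3LYP-D3(BJ)/def2-SVP in the gas phase lies 11.6 kcal/mol over the calculated value.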